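`FC(F)(F)[C:9]#[N+:8][O-:6].COC[C:4](C(F)F)=[O:1]`

Bonds to make: C9-O1 and O6-C4, in `FC(F)(F)[C:9]#[N+:8][O-:6].COC[C:4](C(F)F)=[O:1]>>COC[C@@:4]1(C(F)F)[O:6][N:8]=[C:9](C(F)(F)F)[O:1]1`. Bonds to break outright: none. As drawn, from left to right, this step is a 1,3-dipolar cycloaddition of a nitrile oxide to a carbonyl group.

On the left stands the nitrile oxide `[O-:6][N+:8]#[C:9]C(F)(F)F`. Its heavy-atom chain runs O6, N8, C9, then the trifluoromethyl carbon. C9-N8 is drawn as a triple bond; N8 carries the formal plus charge and O6 the formal minus charge. C9 has two neighbours here, N8 and the trifluoromethyl carbon, and O6 is attached to N8 alone.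

Its partner is the ketone `COC[C:4](=[O:1])C(F)F`. C4 is the carbonyl carbon, double-bonded to O1. Its other two neighbours are the difluoromethyl carbon and the methylene carbon of a methoxymethyl group. O1 is attached to C4 alone.

On the right there is one neutral molecule, `COC[C@@:4]1(C(F)F)[O:6][N:8]=[C:9](C(F)(F)F)[O:1]1`, with no formal charges anywhere. Its ring has five atoms: C4, O6, N8, C9, O1, and back to C4. O1-C4 drops to a single bond. C9-N8 is a double bond on this side of the arrow. C4 now has four different neighbours: O1, O6, the difluoromethyl carbon and the methylene carbon, and the product is drawn with a defined configuration at that centre. C9 has three neighbours: N8, O1 and the trifluoromethyl carbon. Both oxygens of the ring are attached to C4, with N8 between O6 and C9.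

All energies are electronic energies in the gas phase; the geometries come from B3LYP-D3(BJ)/def2-SVP and stay the same at both levels; reaction energies are differences between the separate, relaxed molecules of the two sides. The reaction energy of this step is -37.1 kcal/mol at B3LYP-D3(BJ)/def2-SVP, -44.4 kcal/mol at ωB97M-V/def2-TZVP; the shift is -7.3 kcal/mol. For this class (73 counted steps), shifts run from -9.0 kcal/mol to -6.8 kcal/mol in eight cases of ten, with a median of -7.9 kcal/mol; among those counted, this step lies inside that span. With a further step of this class in hand, the estimate of the reaction energy at ωB97M-V/def2-TZVP is the value at B3LYP-D3(BJ)/def2-SVP less 7.9 kcal/mol, with a margin of 1.1 kcal/mol, as far as that span reaches from the median; it is the shift's spread that the margin measures: how near either level comes to the true value is another matter. On this step: -37.1 kcal/mol less 7.9 kcal/mol gives -45.0 kcal/mol; at ωB97M-V/def2-TZVP the calculation gives -44.4 kcal/mol, 0.6 kcal/mol away, inside the margin.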